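`C[C:4](=[O:2])[O:7][CH2:1][C@H:5](C)c1ccc([N+](=O)[O-])cc1`

The ester oxygen O7 is bonded to the methylene carbon C1 and to the acetyl carbon C4, which also carries the carbonyl oxygen O2 and a methyl group. The neighbouring carbon C5 bears a methyl group, a para-nitrophenyl ring and the hydrogen H5. The reaction as drawn is `C[C:4](=[O:2])[O:7][CH2:1][C@H:5](C)c1ccc([N+](=O)[O-])cc1>>C[C:4]([OH:2])=[O:7].C[C:5](c1ccc([N+](=O)[O-])cc1)=[CH2:1]`. As drawn, from left to right, this step is an ester pyrolysis (syn elimination of an acid from a carboxylic or carbonic ester). The H5-O2 bond forms, and the H5-C5 and C1-O7 bonds break. In the drawing, C5-C1 rises to a double bond, O7-C4 rises to a double bond, and C4-O2 drops to a single bond. At the transition state, the reacting atoms form a ring of six atoms.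

The forecaster pictured partial positive character at C5 and partial negative character on the carboxylate fragment. A benzylic C5 bearing a methyl group should lower the barrier below that of a simple primary acetate, since the incipient double bond would be stabilized by the ring. The forecaster thought that the nitro group would counteract part of that stabilization. It reasoned that the barrier would lie above that of the unsubstituted analogue. The forecaster reasoned that the new carbonyl and acid bonds would be offset by the loss of a carbon-oxygen and a carbon-hydrogen bond. It expected the conjugated alkene to help and the reaction to stay uphill in electronic energy.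

For the energies that follow, unless something else is named, barriers are counted from the reactant at its lowest located minimum and given in electronic energy, in the gas phase, at ωB97M-V/def2-TZVP//B3LYP-D3(BJ)/def2-SVP. The calculation arrives at a barrier of 49.9 kcal/mol at ωB97M-V/def2-TZVP//B3LYP-D3(BJ)/def2-SVP in the gas phase, in electronic energy, above the reactant at its lowest located minimum. The blind forecast of 41.0 kcal/mol for the barrier in electronic energy above the reactant at its lowest located minimum at ωB97M-V/def2-TZVP//B3LYP-D3(BJ)/def2-SVP in the gas phase turned out 8.9 kcal/mol too low.

The count can also start from a second zero, and the path then shows a barrier of 49.8 kcal/mol at ωB97M-V/def2-TZVP//B3LYP-D3(BJ)/def2-SVP in the gas phase, in electronic energy, above the minimum at the reactant end of the path.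

The same structures can be taken to other levels: with the saddle point and the minima on both sides kept as optimised at B3LYP-D3(BJ)/def2-SVP, the barrier in electronic energy above the reactant at its lowest located minimum in the gas phase comes to 44.9 kcal/mol at B3LYP-D3(BJ)/def2-SVP, 48.0 kcal/mol at B3LYP-D3(BJ)/6-31G(d), 45.1 kcal/mol at B3LYP-D3(BJ)/def2-TZVP, 51.2 kcal/mol at M06-2X/6-311+G(d,p) and 49.9 kcal/mol at ωB97M-V/def2-TZVP. Staying with one functional, with B3LYP-D3(BJ)/def2-SVP as the reference, B3LYP-D3(BJ)/6-31G(d)//B3LYP-D3(BJ)/def2-SVP gives a barrier, counted from the reactant at its lowest located minimum, that is 3.1 kcal/mol higher, in electronic energy in the gas phase; with B3LYP-D3(BJ)/def2-SVP as the reference, B3LYP-D3(BJ)/def2-TZVP//B3LYP-D3(BJ)/def2-SVP moves the barrier, counted from the reactant at its lowest located minimum, by no more than 0.2 kcal/mol, in electronic energy in the gas phase: the two values count as about the same. A change of functional brings another shift: with B3LYP-D3(BJ)/def2-SVP as the reference, M06-2X/6-311+G(d,p)//B3LYP-D3(BJ)/def2-SVP gives a barrier, counted from the reactant at its lowest located minimum, that is 6.3 kcal/mol higher, in electronic energy in the gas phase.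

Solvent enters last. For acetonitrile, the barrier, counted from the reactant at its lowest located minimum, moves by 0.4 kcal/mol on the way from the gas phase into a conductor-like polarizable continuum model of acetonitrile, at B3LYP-D3(BJ)/def2-SVP, in electronic energy: the two values count as about the same; the barrier, counted from the reactant at its lowest located minimum, moves by 0.4 kcal/mol on the way from the gas phase into the SMD (solvation model based on density) continuum model of acetonitrile, at B3LYP-D3(BJ)/def2-SVP, in electronic energy: the two values count as about the same. For toluene, the barrier, counted from the reactant at its lowest located minimum, moves by 0.1 kcal/mol on the way from the gas phase into a conductor-like polarizable continuum model of toluene, at B3LYP-D3(BJ)/def2-SVP, in electronic energy: the two values count as about the same; the barrier, counted from the reactant at its lowest located minimum, moves by 0.2 kcal/mol on the way from the gas phase into the SMD (solvation model based on density) continuum model of toluene, at B3LYP-D3(BJ)/def2-SVP, in electronic energy: the two values count as about the same.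

The step ends with a reaction energy of 9.0 kcal/mol at ωB97M-V/def2-TZVP//B3LYP-D3(BJ)/def2-SVP in the gas phase, in electronic energy, between the minima at the two ends of the path. The calculation also yields a reaction energy of 7.9 kcal/mol at B3LYP-D3(BJ)/def2-SVP in the gas phase, in electronic energy, between the minima at the two ends of the path. Another count brings a reaction energy of 15.2 kcal/mol at ωB97M-V/def2-TZVP//B3LYP-D3(BJ)/def2-SVP in the gas phase, in electronic energy, between the separate, relaxed molecules of the two sides. The blind forecast of 12.0 kcal/mol for the reaction energy in electronic energy between the separate, relaxed molecules of the two sides at ωB97M-V/def2-TZVP//B3LYP-D3(BJ)/def2-SVP in the gas phase turned out 3.2 kcal/mol too low.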